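What changes between the two sides of this step, and what do I make of the numbers attached to it?

Start with the drawing, which carries the whole first part of the answer: `CC(C)C1(C)CC[C:9](=[O+:4][O-:2])CC1>>CC(C)C1(C)CC[C:9]2(CC1)[O:4][O:2]2`.

As drawn, from left to right, this step is a closure of a carbonyl oxide to a dioxirane.

Take the left side. The reactant is built on a six-membered carbon ring, and the ring carbon across from C9 bears a methyl group and an isopropyl group. C9 itself carries no hydrogen. Outside the ring, its one partner is O4, joined to it by a double bond, and O4 holds the terminal oxygen, O2. The formal charges lie on this short chain: plus on O4, minus on O2.

Now the right side. The product is one molecule again, made of the same atoms, and it has no formal charge anywhere. C9 has become a spiro centre: it belongs to the six-membered ring and also to a three-membered ring of C9, O4 and O2.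

One bond is new on the product side: C9-O2 forms, and it closes the three-membered ring. O2, with one bond on the left, has two on the right. C9-O4 drops to a single bond. The drawing shows no bond gone between any pair of atoms.

The geometries, the harmonic frequencies and the energies all come from one level, B3LYP-D3(BJ)/def2-SVP in the gas phase; in this class one molecule becomes another; each reaction energy is the difference between the reactant and the product, each at its lowest located minimum: what the product side has, less what the reactant side has; ideal gases, 1 atm for each species, 298.15 K: so the free energies are defined; the entropy term is the step's change of entropy times minus the temperature, and entropy that is lost gives that term a plus sign.

The correction of this step is +1.5 kcal/mol: its reaction energy is -20.8 kcal/mol in electronic energy and -19.3 kcal/mol in free energy.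

+0.9 kcal/mol is the entropy term by itself: with the count of molecules unchanged, translation carries over and rotation nearly so; zero-point energy and thermal enthalpy make up the other +0.6 kcal/mol of the correction.

Over 17,607 computed steps of every class in which one molecule becomes another (up to 26 non-hydrogen atoms), +0.1 kcal/mol is the median correction, and from -1.6 kcal/mol to +3.1 kcal/mol lie four in five; for any such step of a class not counted here the rule by the count of molecules lets the electronic reaction energy stand as the estimate; margin 3.0 kcal/mol.

In this one class 32 steps are counted: median correction +1.1 kcal/mol, four fifths of them between +0.3 kcal/mol and +1.6 kcal/mol; the step told here stands inside that range.

The class's rule gives a further step's reaction energy in free energy as its electronic reaction energy plus 1.1 kcal/mol, and its margin is 0.8 kcal/mol, and at least four in five of the counted corrections lie that near the median; it is the correction's spread that the margin measures: how accurate the reaction energy is at this level is another matter; the class's margin, 0.8 kcal/mol, is more than half of its median correction's 1.1 kcal/mol: the class's rule tells the sign of the correction rather than its size.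

This step by the count of molecules: -20.8 kcal/mol unchanged, against -19.3 kcal/mol from the calculation, a gap of 1.5 kcal/mol, inside the count's margin of 3.0 kcal/mol.

The class's rule on this step: -20.8 kcal/mol plus 1.1 kcal/mol gives -19.7 kcal/mol, which lies 0.4 kcal/mol from the computed -19.3 kcal/mol, inside the class's margin of 0.8 kcal/mol; of the two the class's rule lands nearer.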